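`COC(=O)C[N:2]=[N+:4]=[N-:7].C/[CH:5]=[CH:3]/C=O>>COC(=O)C[N:2]1[N:4]=[N:7][C@H:3](C=O)[C@H:5]1C`

`COC(=O)C[N:2]=[N+:4]=[N-:7].C/[CH:5]=[CH:3]/C>>COC(=O)C[N:2]1[N:4]=[N:7][C@H:3](C)[C@H:5]1C`

As drawn, from left to right, either reaction is a 1,3-dipolar cycloaddition of an azide to an alkene.

One group changes between the two drawings: the formyl member has a formyl group on C3, where the methyl member has a methyl group. C3 is a reacting atom, so the changed group sits directly on an atom that gains a bond. The azide is the same molecule in both members: a methyl ester with a methylene carbon between its carbonyl carbon and the azide chain N2, N4, N7, attached through N2. The alkene of the formyl member is an aldehyde, with the double bond C5-C3 joined to the carbonyl carbon through C3. The alkene of the methyl member is a hydrocarbon of four carbons. In each alkene, C5 carries a methyl group, and the two groups on the double bond are drawn trans. In both reactions N2-C5 forms and N7-C3 forms. C5-C3 drops to a single bond, N2-N4 drops to a single bond, and no bond breaks outright. Each product is a five-membered ring of N2, N4, N7, C3 and C5, with a double bond between N4 and N7. In the ring, N2 keeps the ester side chain, C5 its methyl group, and C3 the formyl group or the methyl group of its member.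

For either member a barrier is the height above the separated molecules; two barriers that lie 1.0 kcal/mol or less apart count as too close to call; the barriers are given in electronic energy, in the gas phase; both levels use one set of geometries, optimised at B3LYP-D3(BJ)/def2-SVP.

At M06-2X/def2-TZVP the barrier is 17.8 kcal/mol for the formyl member and 22.9 kcal/mol for the methyl member; between the two lies a gap of 5.1 kcal/mol, the formyl member being the lower.

The formyl member's barrier stands at 15.2 kcal/mol and the methyl member's at 20.3 kcal/mol at ωB97M-V/def2-TZVP: the two lie 5.1 kcal/mol apart, and the formyl member has the lower barrier.

The change from M06-2X/def2-TZVP to ωB97M-V/def2-TZVP moves the formyl member's barrier by -2.6 kcal/mol and the methyl member's by -2.6 kcal/mol: taken as the methyl member's barrier less the formyl member's, the gap is +5.1 kcal/mol before the change and after, the same to the tenth.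

Among 648 counted pairs that 640 reactions of the class form, a single barrier moves by a median of 2.3 kcal/mol, the gap of a pair by a median of 0.2 kcal/mol, signs left aside; eight of ten gaps stay within 0.4 kcal/mol; counted over the 374 pairs whose gap is called at M06-2X/def2-TZVP: the same order at ωB97M-V/def2-TZVP in 353, the other order in none, too close to call in 21; this pair is one of those counted.

When a further pair of the class is taken up, the gap at M06-2X/def2-TZVP carries over to ωB97M-V/def2-TZVP as it is, within 0.4 kcal/mol in eight cases of ten; against a gap's 0.2 kcal/mol, a barrier's own median move is 2.3 kcal/mol: twice as much or more; these numbers are on the change of level alone, not on how true either level is.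

With 0.0 kcal/mol, the move of this pair's gap lies within the allowance of 0.4 kcal/mol; and the order stands: the lower barrier is the formyl member's at M06-2X/def2-TZVP and at ωB97M-V/def2-TZVP.

How often such an estimate holds was counted on some computed cases of the class; for further cases it may hold less often.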